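`C[C:5]#[N+:9][O-:7].c1coc([C:3]#[N:8])n1`

The ring in which the bonds change has five atoms, C5, N9, O7, C3 and N8, and the step that closes it is drawn as `C[C:5]#[N+:9][O-:7].c1coc([C:3]#[N:8])n1>>C[c:5]1[n:9][o:7][c:3](-c2ncco2)[n:8]1`. The step drawn here, read from left to right, is a 1,3-dipolar cycloaddition of a nitrile oxide to a nitrile. Partner A is `C[C:5]#[N+:9][O-:7]`, which bears C5, O7 and N9, and partner B is `[N:8]#[C:3]c1ncco1`, which bears C3 and N8.

In partner A a methyl group sits on C5, N9 carries the positive formal charge and O7 the negative one. In partner B, C3 is bonded to a carbon of a five-membered ring that holds one oxygen and one nitrogen, and this ring carbon lies between those two ring atoms. Two bonds form, C5-N8 and O7-C3. The new ring carries the methyl group on C5 and the other ring on C3. C5-N9 and N8-C3, each drawn triple on the left, both stand in the new ring on the right.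

How long are the two new bonds at the saddle point? The optimised structure has 2.06 Å for C5-N8 and 2.19 Å for O7-C3 at the transition state. The path ends with a C5-N8 distance of 1.38 Å at the product end of the path and an O7-C3 distance of 1.34 Å.

How far has each bond come? Here bond orders are Wiberg bond orders in the IAO basis and charges are IAO charges, at B3LYP-D3(BJ)/def2-SVP. The calculation finds a bond order of 0.30 for C5-N8 at the transition state and a bond order of 0.23 for O7-C3. C5-N8 has made 25% of its change in bond order, and O7-C3 has made 20% of its change in bond order. By the measure of the calculation, at the transition state, C5-N8 and O7-C3 are about equally far along. The bonds already present in the partners stand at a bond order of 1.35 for N9-O7 at the transition state, a bond order of 2.14 for C5-N9 and a bond order of 2.54 for N8-C3. On average the two forming bonds stand at 23% of their change in bond order, and this is an early transition state. Along the computed route, the path runs in one stage.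

Which partner gives up charge? Partner A has given up 0.06 e of charge at the transition state, and partner B has taken up 0.06 e of charge at the transition state.

The discussion now turns to energies, and barriers are counted from the separated molecules; unless something else is named they are given in free energy (harmonic, 1 atm), in the gas phase, at ωB97X-D/def2-TZVP//B3LYP-D3(BJ)/def2-SVP. What does it cost, in electronic energy, to bend each partner into shape, and how does the contact between them weigh in? The 20.9 kcal/mol of electronic energy to distort partner A, the 4.7 kcal/mol of electronic energy to distort partner B and the electronic interaction energy of -15.5 kcal/mol between them add up to the barrier of 10.1 kcal/mol in electronic energy above the separated molecules at B3LYP-D3(BJ)/def2-SVP in the gas phase.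

How high is the barrier in free energy? The calculation gives a barrier in free energy (harmonic, 1 atm) above the separated molecules at ωB97X-D/def2-TZVP//B3LYP-D3(BJ)/def2-SVP in the gas phase that comes to 26.8 kcal/mol. Where does the step end? It closes with a reaction energy of -42.5 kcal/mol in free energy (harmonic, 1 atm) between the separate, relaxed molecules of the two sides at ωB97X-D/def2-TZVP//B3LYP-D3(BJ)/def2-SVP in the gas phase.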